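How does this nitrile ylide join the alkyne on the pyridine ring, and how high is the barrier of that step?

Look at what sits on the reacting atoms in the drawing: `[CH:4]#[N+:5][CH2-:1].c1cc([C:2]#[CH:3])ccn1>>c1cc([C:2]2=[CH:3][CH:4]=[N:5][CH2:1]2)ccn1`. The step drawn here, read from left to right, is a 1,3-dipolar cycloaddition of a nitrile ylide to an alkyne.

Take the ylide, `[CH:4]#[N+:5][CH2-:1]`. Its three heavy atoms form a chain. C4 is one end, a carbon with one hydrogen, and a triple bond joins it to N5, which bears the formal positive charge. C1 is the other end, a methylene carbon with two hydrogens and the formal negative charge, held to N5 by a single bond. The ylide carries no substituent beyond those hydrogens.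

Now the alkyne, `c1cc([C:2]#[CH:3])ccn1`. Its triple bond is C3-C2. C3 is a terminal carbon with one hydrogen. C2 bears the pyridine ring, attached at the ring carbon opposite the ring nitrogen, and this six-membered ring has no other substituent.

Each end of the ylide meets one end of the alkyne, and the labels give the pairing. C4-C3 forms between the end of the ylide that has one hydrogen and the terminal alkyne carbon. C1-C2 forms between the methylene carbon and the carbon that holds the pyridine ring. C3-C2 is drawn as a triple bond on the left and a double bond on the right. No bond breaks as drawn.

The product, `c1cc([C:2]2=[CH:3][CH:4]=[N:5][CH2:1]2)ccn1`, holds a new five-membered ring of C1, C2, C3, C4 and N5. Its nitrogen has a double bond to C4, C1 is a ring methylene, C2 keeps the pyridine ring, and the formal charges are gone.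

Barriers from the separated molecules, in electronic energy, in the gas phase, on geometries optimised at B3LYP-D3(BJ)/def2-SVP. -5.6 kcal/mol: by so much this step's barrier moves from B3LYP/def2-SVP, 9.7 kcal/mol, to B3LYP-D3(BJ)/def2-SVP, 4.1 kcal/mol. For that change the class's median is -6.4 kcal/mol over 31 steps computed alike; eight of ten lie between -11.5 kcal/mol and -5.6 kcal/mol; this step lies at the upper edge of that span. In eight of ten or more of these steps the class's median, added to the barrier at B3LYP/def2-SVP, gave the barrier at B3LYP-D3(BJ)/def2-SVP to within 5.1 kcal/mol: on a next step of the class computed alike allow for that much. For this step the sum is 3.3 kcal/mol and the barrier at B3LYP-D3(BJ)/def2-SVP 4.1 kcal/mol: 0.8 kcal/mol apart, within the allowance; taken as it is, the barrier at B3LYP/def2-SVP misses that at B3LYP-D3(BJ)/def2-SVP by 5.6 kcal/mol; this step is one of the 31 steps counted.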